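Start with the bonds that have to be made and broken in `C[CH2:7][OH:9].N#Cc1cccc([C:8](C(F)F)=[O:5])c1>>C[CH:7]=[O:9].N#Cc1cccc([C@@H:8](C(F)F)[OH:5])c1`: H7-C8 and H9-O5 form, H7-C7 and O9-H9 break. H7 leaves C7 for C8, and H9 leaves O9 for O5. What kind of step do you have here? As drawn, from left to right, this step is an uncatalysed transfer of two hydrogens from an alcohol to a carbonyl group.

Look at the structures. The alcohol `C[CH2:7][OH:9]` carries C7, which holds a methyl group, H7 and the oxygen O9, and O9 carries H9. The ketone `N#Cc1cccc([C:8](=[O:5])C(F)F)c1` has C8 doubly bonded to O5, and C8 also bears a difluoromethyl group and a ring with a cyano group. Note that the two hydrogens come from different atoms of the alcohol, C7 and O9, and land on different atoms of the ketone, C8 and O5. On the other side of the arrow stand `C[CH:7]=[O:9]` and `N#Cc1cccc([C@H:8]([OH:5])C(F)F)c1`, where C8 carries the former H7 and O5 carries the former H9. C7-O9 rises to a double bond and C8-O5 drops to a single bond. Keep your eye on H7 and H9 through everything that comes next.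

To follow all this along the path you need two conventions. Here energies are given in electronic energy at B3LYP-D3(BJ)/def2-SVP in the gas phase and a barrier is counted from the complex of the two partners, unless something else is named. Bond orders are Wiberg bond orders in the IAO basis.

Take H7-C8, H9-O5, H7-C7 and O9-H9 by their labels: at 3% of the stretch of the path in which the bonds change, the electronic energy at B3LYP-D3(BJ)/def2-SVP in the gas phase is 11.3 kcal/mol above the complex of the two partners, with H7-C8 at 1.93 Å (bond order 0.05), H9-O5 at 1.66 Å (0.10), H7-C7 at 1.11 Å (0.88), O9-H9 at 0.98 Å (0.78).

How high is the top of the climb? The calculation gives a barrier of 28.5 kcal/mol above the complex of the two partners, in electronic energy at B3LYP-D3(BJ)/def2-SVP in the gas phase. Beside it stands a barrier of 32.7 kcal/mol above the complex of the two partners, in electronic energy at ωB97M-V/def2-TZVP//B3LYP-D3(BJ)/def2-SVP in the gas phase.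

Where does the transition state lie? 49% of the stretch of the path in which the bonds change lies before the transition state. Is that early or late? Early or late is judged here by the bond orders: on average the four forming and breaking bonds have come 50% of their way at the transition state (early under 40%, late over 60%), which makes it central; the place on the way, in per cent of the stretch, is a second measure.

Do the breaking bonds go together or one after the other? Along the path H7-C7 and O9-H9 change together. And where does each of them reach the midpoint of its change? H7-C7 reaches half of its change at 48% of the stretch of the path in which the bonds change, and O9-H9 reaches half of its change at 50% of that stretch. And the forming bonds? H7-C8 reaches half of its change at 49% of that stretch, and H9-O5 reaches half of its change at 50% of that stretch.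

How do the two bonds at H7 stand at the transition state? At the transition state, H7-C7 and H7-C8 are about equally far along. And the two at H9? H9-O5 and O9-H9 are about equally far along at the transition state.

Now read H7-C8 and H9-O5 once more, with H7-C7 and O9-H9 beside them: at 98% of the stretch of the path in which the bonds change, the electronic energy at B3LYP-D3(BJ)/def2-SVP in the gas phase is 11.0 kcal/mol above the complex of the two partners, with H7-C8 at 1.10 Å (bond order 0.85), H9-O5 at 0.98 Å (0.76), H7-C7 at 1.81 Å (0.07), O9-H9 at 1.67 Å (0.10).

From the point at 98% of that stretch the energy has 14.5 kcal/mol yet to fall to the minimum at the product end of the path. The step has a reaction energy that comes to -3.5 kcal/mol between the minima at the two ends of the path, in electronic energy at B3LYP-D3(BJ)/def2-SVP in the gas phase.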